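Two small molecules are drawn at the start. In the azide `C[N:3]=[N+:4]=[N-:1]`, a methyl group sits on N3, N4 stands in the middle of the chain, and N1 is the terminal nitrogen, bearing no substituent. In the alkene `C/[CH:6]=[CH:9]\OC(F)(F)F`, the double bond joins C6 and C9: C6 carries a methyl group and a hydrogen, C9 carries a hydrogen and the oxygen of the trifluoromethoxy group, and the two substituents stand on the same side of the double bond.

Either end of the azide chain can meet either alkene carbon, and that is the fork. On the trifluoromethoxy-bearing carbon at substituted nitrogen path, drawn as `C[N:3]=[N+:4]=[N-:1].C/[CH:6]=[CH:9]\OC(F)(F)F>>C[N:3]1[N:4]=[N:1][C@@H:6](C)[C@H:9]1OC(F)(F)F`, N3-C9 forms and N1-C6 forms, and the carbon with the oxygen ends up beside the methylated nitrogen. On the trifluoromethoxy-bearing carbon at terminal nitrogen path, drawn as `C[N:3]=[N+:4]=[N-:1].C/[CH:6]=[CH:9]\OC(F)(F)F>>C[N:3]1[N:4]=[N:1][C@H:9](OC(F)(F)F)[C@@H:6]1C`, N3-C6 forms and N1-C9 forms, and the carbon with the oxygen ends up beside N1. Each product is a ring of five atoms, made up of N1, N3, N4, C6 and C9. In each, N3-N4 drops to a single bond, and the bond between C6 and C9 drops to a single bond as well.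

The forecaster reasoned that the oxygen on C9 would push electron density onto C6. It reasoned that C6 would be the nucleophilic carbon and C9 the electrophilic one. The forecaster argued that orbital coefficients should place the oxygen-bearing carbon on the substituted nitrogen. The forecaster expected that the path forming N3-C9 and N1-C6 would have the lower barrier. The forecaster assumed that the trifluoromethyl group would weaken the donation from the oxygen. It expected that the selectivity would be smaller than for a plain alkoxy group.

Unless the sentence names something else, read every energy as electronic energy at ωB97M-V/def2-TZVP on geometries from B3LYP-D3(BJ)/def2-SVP in the gas phase and every barrier as measured from the separated molecules. As to the direction of the fork, the blind forecast that the trifluoromethoxy-bearing carbon at substituted nitrogen path would have the lower barrier holds: the barrier in electronic energy above the separated molecules at ωB97M-V/def2-TZVP//B3LYP-D3(BJ)/def2-SVP in the gas phase on the trifluoromethoxy-bearing carbon at substituted nitrogen path, 20.7 kcal/mol, is lower than that on the trifluoromethoxy-bearing carbon at terminal nitrogen path, 22.4 kcal/mol. The blind forecast of 3.0 kcal/mol for the gap by which the trifluoromethoxy-bearing carbon at substituted nitrogen path would lie below the other, both barriers taken in electronic energy above the separated molecules at ωB97M-V/def2-TZVP//B3LYP-D3(BJ)/def2-SVP in the gas phase, came out 1.3 kcal/mol too large, which counts as a hit.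

Turning to the geometry, each path has a transition state in which the reacting atoms form a ring of five atoms. The two forming bonds of each path can be compared directly. In the calculation, N1-C6 at the transition state of the trifluoromethoxy-bearing carbon at substituted nitrogen path, 2.12 Å, is shorter than N3-C9, 2.16 Å. N3-C6 at the transition state of the trifluoromethoxy-bearing carbon at terminal nitrogen path, 2.15 Å, and N1-C9, 2.14 Å, are about the same, and at the transition state of the trifluoromethoxy-bearing carbon at terminal nitrogen path, N1-C9 and N3-C6 are about equally far along.

On the energy scale of the calculation, the barrier in electronic energy above the separated molecules at ωB97M-V/def2-TZVP//B3LYP-D3(BJ)/def2-SVP in the gas phase of the trifluoromethoxy-bearing carbon at terminal nitrogen path lies 1.7 kcal/mol above that of the trifluoromethoxy-bearing carbon at substituted nitrogen path. The trifluoromethoxy-bearing carbon at substituted nitrogen path is favoured over the trifluoromethoxy-bearing carbon at terminal nitrogen path, of the paths computed.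

Where do the two transition states differ? For the progress of the bonds, by bond order is meant the Wiberg bond order in the IAO basis, at B3LYP-D3(BJ)/def2-SVP. The transition state is early in both paths. As to how far the forming bonds have come, the mean share of their change in bond order that the two forming bonds have made at the transition state of the trifluoromethoxy-bearing carbon at substituted nitrogen path, 34%, and that at the transition state of the trifluoromethoxy-bearing carbon at terminal nitrogen path, 35%, are about the same. The balance between the two forming bonds is a separate question: the synchronicity at the transition state of the trifluoromethoxy-bearing carbon at terminal nitrogen path, 0.97, is larger than that at the transition state of the trifluoromethoxy-bearing carbon at substituted nitrogen path, 0.90.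

Beyond the saddle points lie the two ring products. For these, the reaction energy in electronic energy between the separate, relaxed molecules of the two sides at ωB97M-V/def2-TZVP//B3LYP-D3(BJ)/def2-SVP in the gas phase on the trifluoromethoxy-bearing carbon at terminal nitrogen path, -31.5 kcal/mol, is higher than that on the trifluoromethoxy-bearing carbon at substituted nitrogen path, -36.6 kcal/mol. One further pair of barriers stands beside the first: the barrier in electronic energy above the separated molecules at B3LYP-D3(BJ)/def2-SVP in the gas phase on the trifluoromethoxy-bearing carbon at terminal nitrogen path, 16.5 kcal/mol, is higher than that on the trifluoromethoxy-bearing carbon at substituted nitrogen path, 14.3 kcal/mol.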